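`C#[C:6][CH:2](N)[O:3][C:7](C)=O`

C2 of the reactant `C#[C:6][CH:2](N)[O:3][C:7](C)=O` carries four different substituents: a hydrogen, an amino group, the ethynyl group through its inner carbon C6, and the ester oxygen O3. O3 is bonded on its other side to C7, the carbonyl carbon of an acetyl group, which also bears a methyl group and a doubly bonded oxygen. The whole reaction as drawn is `C#[C:6][CH:2](N)[O:3][C:7](C)=O>>N[CH:2]=[O:3].C#[C:6][C:7](C)=O`.

Sorted by what happens to the bonds, this step stands with steps that start from one molecule, from two public data sets, recomputed alike, in which likewise a carbon-carbon bond forms, a carbon-carbon bond breaks, a carbon-oxygen bond breaks and a carbon-oxygen single bond becomes a double bond. The sorting looks at the changing bonds and at which of them share an atom, at nothing beyond in the molecule; the members hold up to 10 non-hydrogen atoms.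

Which bonds change in this one molecule? Two bonds break, C2-C6 and C7-O3. One bond forms, C7-C6, and it joins the two carbons that give up those partners. C2-O3 rises to a double bond. At the saddle point the reacting atoms C2, O3, C7 and C6 form a ring of four atoms.

What do the reacting atoms bear in the products? One molecule has become two. In formamide, `N[CH:2]=[O:3]`, C2 holds its amino group and its hydrogen, and O3 is now a carbonyl oxygen. In the ketone `C#[C:6][C:7](C)=O`, C7 bears the ethynyl group in place of the ester oxygen, beside its methyl group and its carbonyl oxygen.

The geometries come from B3LYP-D3(BJ)/def2-SVP; the barriers, electronic energies in the gas phase, count from the minimum at the reactant end of the path.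

This step's barrier is 62.7 kcal/mol at M06-2X/def2-TZVP and 61.8 kcal/mol at ωB97M-V/def2-TZVP: it moves by -0.9 kcal/mol. The 107 steps of its class computed alike show -1.2 kcal/mol in the median for that change, eight of ten between -2.2 kcal/mol and 0.0 kcal/mol: this step lies inside that span. Take the barrier at M06-2X/def2-TZVP of a next step computed alike and add the median of its class; the barrier at ωB97M-V/def2-TZVP should lie within 1.2 kcal/mol of that: of the steps counted, eight of ten or more bear that out. On this step itself the barrier at M06-2X/def2-TZVP lies 0.9 kcal/mol from the one at ωB97M-V/def2-TZVP; the median added brings it to 61.5 kcal/mol, 0.3 kcal/mol away: within the allowance. This step is itself among the 107 steps counted.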